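`CC(O)[CH3:2].O[C:5]#[CH:6]`

Four atoms make up the ring in which every bond of this reaction changes: C2, H2, C6 and C5. C2 is a methyl carbon of `CC(C)O`, drawn with its labels as `CC(O)[CH3:2]`, and H2 is one of the hydrogens it carries. C5 and C6 are the two carbons of the triple bond in `C#CO`, labelled `O[C:5]#[CH:6]`; C5 bears the hydroxyl group and C6 is the terminal carbon with its own hydrogen. In the product `CC(O)[CH2:2][C:5](O)=[CH2:6]` the alcohol has been added across that triple bond. As drawn, C2-H2 breaks, C2-C5 forms, H2-C6 forms, and C5-C6 drops to a double bond. The secondary alcohol centre, its hydroxyl group and the other methyl group appear unchanged on both sides of the equation.

The drawn structures leave several matters open. Where along the path does the transition state lie? Does the hydrogen arrive at C6 while the carbon-carbon bond closes, or do these events fall at different places on the path? How high is the barrier for passing through so small a ring? Is there any resting point on the way?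

Two conventions are needed for what comes next. Throughout, by bond order is meant the Wiberg bond order in the IAO basis. For the energies, what follows is electronic energy at B3LYP-D3(BJ)/def2-SVP in the gas phase wherever nothing else is named, with each barrier counted from the complex of the two partners.

On the matter of a resting point, the path runs in one stage. The path can then be followed from the reactant end, with attention to where H2 stands relative to its two carbon neighbours and how close C2 has come to C5. In the calculation, at 25% of the stretch of the path in which the bonds change the electronic energy at B3LYP-D3(BJ)/def2-SVP in the gas phase is 63.5 kcal/mol above the complex of the two partners, with H2-C6 at 2.16 Å (bond order 0.02), C2-C5 at 2.09 Å (0.20), C2-H2 at 1.18 Å (0.58).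

The next thing to locate is the top of the profile. According to the computed path, the transition state lies at 37% of the stretch of the path in which the bonds change, and judged by how far the bond changes have come, the transition state is early. The height of this point is a 70.3 kcal/mol barrier in electronic energy above the complex of the two partners at B3LYP-D3(BJ)/def2-SVP in the gas phase. A single-point energy on the same geometry yields a 71.7 kcal/mol barrier in electronic energy above the complex of the two partners at ωB97M-V/def2-TZVP//B3LYP-D3(BJ)/def2-SVP in the gas phase.

Beyond the summit, the question is what has become of H2 and whether the carbon skeleton of the product is already in place. On the product side of the saddle point, at 74% of the stretch of the path in which the bonds change the electronic energy at B3LYP-D3(BJ)/def2-SVP in the gas phase is 36.8 kcal/mol above the complex of the two partners, with H2-C6 at 1.71 Å (bond order 0.20), C2-C5 at 1.60 Å (0.94), C2-H2 at 2.19 Å (0.00).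

What remains is the closing of the bond between the hydrogen and the terminal carbon, and its place in the sequence. For the new bond to hydrogen, H2-C6 reaches half of its change at 88% of the stretch of the path in which the bonds change. For the carbon-carbon bond, C2-C5 reaches half of its change at 41% of that stretch. As to the sequence of the two new bonds, along the path H2-C6 lags behind C2-C5.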